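`O[C@@H]1C[C@@H:8]1[OH:9]`

The ring to keep in view has four atoms at the saddle point, C8, H8, H9 and O9, and the reaction as drawn is `O[C@@H]1C[C@@H:8]1[OH:9]>>[H][H].O[C@@H]1C[C:8]1=[O:9]`. In this step, as in every member of its class, a hydrogen-hydrogen bond forms, a carbon-hydrogen bond breaks, a hydrogen-oxygen bond breaks and a carbon-oxygen single bond becomes a double bond; the members are steps that start from one molecule, all from two public data sets and recomputed here. Of a structure only the changing bonds, and which of them have an atom in common, decide on membership; 9 non-hydrogen atoms is the largest member's size.

Start with the reactant, one molecule: a cyclopropane, three carbons in a ring, with a hydroxyl group on each of two ring carbons and a methylene as the third ring member. Take one of the hydroxyl-bearing carbons, C8. As drawn it carries four things: H8, O9, the methylene carbon and the other hydroxyl-bearing carbon, and it is a stereocentre. O9 is the oxygen of its hydroxyl group and carries C8 and H9. H8 and H9 therefore stand on directly bonded atoms, with the single bond O9-C8 between them. Now the changes, all in the same step. C8-H8 breaks. O9-H9 breaks. H9-H8 forms. O9-C8 rises to a double bond. Two molecules come out of one. The first is a hydrogen molecule, made of H8 and H9. The second is a hydroxycyclopropanone: new in it is the carbonyl group, with C8 now bearing O9 by a double bond next to its two ring bonds, and C8 is a stereocentre no longer.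

One level throughout, B3LYP-D3(BJ)/def2-SVP, geometries and harmonic frequencies included; 298.15 K, an ideal gas at 1 atm; in this class one molecule passes through the saddle point; each barrier is taken from the minimum at the reactant end of the path. To reach a free energy of activation the electronic barrier is corrected for zero-point energy, for thermal enthalpy and, through minus the temperature times its change, for entropy. For this step the calculation gives 93.8 kcal/mol in electronic energy and 87.2 kcal/mol in free energy: its correction is -6.6 kcal/mol. 102 of this class's steps give a median correction of -5.9 kcal/mol; their middle four fifths span -6.9 kcal/mol to -5.4 kcal/mol; the step told here lies inside that range. An estimate for a further step of the class: its electronic barrier with 5.9 kcal/mol taken off, give or take 1.0 kcal/mol; at least four counted steps in five bear that out. 93.8 kcal/mol less 5.9 kcal/mol leaves 87.9 kcal/mol; computed: 87.2 kcal/mol; the gap, 0.7 kcal/mol, lies inside the margin.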